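In the step as drawn, `C[C-:7](C)/[NH+:6]=[N:1]/O.[CH4:5]>>C[C:7](C)([NH:6][NH:1]O)[CH3:5]`, two methyl groups sit on the reacting carbon C7 and a hydroxyl group sits on the reacting nitrogen N1. A carbon-carbon bond forms, a hydrogen-nitrogen bond forms, a carbon-hydrogen bond breaks and a nitrogen-nitrogen double bond becomes a single bond: this step and the other members of its class, steps that start from two molecules, taken from a public data set and computed anew, share this pattern of bonds. For the class it counts which bonds change and which of them share an atom, nothing else in the molecules; no member has more than 9 non-hydrogen atoms. The nitrogen-containing reactant is an open chain running from C7 through N6 to N1. C7 carries a formal negative charge and bears no hydrogen. N6, bonded directly to C7, carries a formal positive charge and one hydrogen, and a double bond joins it to N1. N1 bears the hydroxyl group and no hydrogen, and it has no formal charge. The other reactant is methane, a carbon C5 with four hydrogens, among them H5. The C5-H5 bond breaks. C5 attaches to C7, where the new bond C7-C5 forms, and H5 passes to the other end of the chain, where the new bond N1-H5 forms. The atoms that receive the two fragments of methane, C7 and N1, are both bonded to N6. As drawn, the product is neutral: C7 now bears three methyl groups, and N1 bears the former H5 as well as its hydroxyl group. On geometries from B3LYP-D3(BJ)/def2-SVP throughout: electronic energies in the gas phase, with barriers from the separated molecules. This step's barrier is 44.1 kcal/mol at M06-2X/def2-TZVP and 43.3 kcal/mol at ωB97M-V/def2-TZVP: it moves by -0.8 kcal/mol. Of its class 44 steps are computed alike: for them that move has a median of -0.9 kcal/mol, and eight of ten lie between -1.4 kcal/mol and -0.1 kcal/mol: this step lies inside that span. Take the barrier at M06-2X/def2-TZVP of a next step computed alike and add the median of its class; the barrier at ωB97M-V/def2-TZVP should lie within 0.8 kcal/mol of that: in the class itself that held for eight of ten or more of the steps. This step's own barriers, 44.1 kcal/mol at M06-2X/def2-TZVP and 43.3 kcal/mol at ωB97M-V/def2-TZVP, differ by 0.8 kcal/mol; adding the median gives 43.2 kcal/mol and leaves 0.1 kcal/mol: within the allowance. This step is itself among the 44 steps counted.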